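Drawn structures, so I can reread this cold: `[C@H]([OH:7])(C)CN(C(N)=O)N=O.C[C:4](=O)[n+:9]1ccn(c1)C.[O-:5]C(=O)C>>O=[C:4]([O:7][C@H](CN(N=O)C(=O)N)C)C.[OH:5]C(C)=O.c1cn(C)c[n:9]1`. The substrate has O7 as its hydroxyl oxygen, with H7 on it. The carbon bearing O7 also bears a methyl group and a methylene group, and the methylene group goes to a nitrogen that carries a nitroso group and a carbamoyl group. In the acetyl methylimidazolium the acetyl carbon C4 is bonded to the ring nitrogen N9, and the ring carries the positive charge. The acetate carries its negative charge on O5. On the right, O7 is bonded to C4, the former H7 is on O5, and the ring is neutral. So O7-C4 and H7-O5 form, while C4-N9 and O7-H7 break.

What happens here is an acyl transfer from an acyl imidazolium ion to an alcohol, with a carboxylate taking the proton.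

The forecaster was shown the structures, the bonds that change, the method and the questions, and no number. The forecaster reasoned that a tightly bound ion pair should form in the gas phase, and that this pairing should cost barrier height. The forecaster argued that the acyl group on a cationic azole should be extremely electrophilic, and that its carbon-nitrogen bond should be long and weak. It reasoned that the neutral imidazole should be an excellent leaving group, and that the loss of both charges should give a strong driving force. The forecaster thought that the side chain should make O7 slightly less nucleophilic and its proton more acidic, and that these effects should roughly cancel. The forecaster inferred its barrier from these points.

For the proton, the forecaster reasoned that an alcohol could not add to the carbonyl carbon without shedding positive charge, so H7 should have shifted substantially toward the acetate. It also reasoned that acetate should be a weaker base than an alkoxide, so the transfer should not have to be complete while O7 forms its bond to C4. The forecaster expected O7-H7 to be well stretched at the saddle point. The forecaster expected C4-N9 to stretch as the carbon pyramidalised, since a tetrahedral arrangement should be unable to hold such a good leaving group. It expected that bond to be clearly longer than in the reactant and short of broken.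

Now the computed side. Energies and geometries stem from a neural network potential named OrbMol v2. The potential imitates ωB97M-V with def2-TZVPD. A small network taught on like steps at the potential's target DFT level adjusted the electronic energies and left the geometries unchanged. For everything below, barriers are counted from the minimum on the reactant side, as gas-phase electronic energy; in that minimum the molecules form one complex.

How high is the climb? The step has an activation barrier of 6.2 kcal/mol. The blind guess of 12.0 kcal/mol for the barrier turned out 5.8 kcal/mol too high. Across the step as a whole, the calculation gives a reaction energy that comes to -23.9 kcal/mol between the path's two minima, the products lying together as one complex. Just one starting conformer and arrangement of the partners was followed.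

Next, the bonds at the saddle point. Here GFN2-xTB gave the Wiberg bond orders. For the forming bonds the calculation returns O7-C4 with a bond order of 0.30 in the transition structure, next to H7-O5 with a bond order of 0.58. For the breaking bonds it shows C4-N9 with a bond order of 0.85, next to O7-H7 with a bond order of 0.25.

Distances now. The optimised structure shows O7-C4 of length 2.02 Å in the transition structure, against O7-C4 measuring 1.34 Å at the end of the path. The proton's new partner gives an H7-O5 separation of 1.10 Å at the saddle point, against H7-O5 measuring 0.98 Å at the path's end.

For the bond to the ring, the reactant has C4-N9 measuring 1.46 Å at the path's start, and the saddle point has C4-N9 at 1.50 Å in the transition structure. On that distance, the forecast of 1.70 Å for C4-N9 came out 0.20 Å too long.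

The hydroxyl bond remains: the reactant has an O7-H7 length of 1.01 Å at the start of the path, and the saddle point has O7-H7 measuring 1.34 Å at the transition state. The guess of 1.20 Å for O7-H7 ended up 0.14 Å too short. Zero-point energy is left out of the electronic energies, while a hydrogen moves in this step. A hydrogen bond that is not drawn joins a hydrogen on nitrogen that stays on its atom to a carbonyl oxygen (one bond from C4) at the end. At the end of this path the imidazole has left the carbon; a shallow tetrahedral adduct on the way is not ruled out at the reference level.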